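Student: What happens to this molecule as it crosses its barrier, how high is that barrier, and what does the transition state look like: `C[Si](C)(C)C(=C\Cl)/[CH:4]=[CH:7]\[CH:1]=[CH:3]/[CH3:2]>>C[Si](C)(C)/C(=C\Cl)[CH2:4]/[CH:7]=[CH:1]\[CH:3]=[CH2:2]`?

Tutor: On seeing the two structures, the forecaster pictured H2 sitting roughly midway between the two ends of a chain, shared by C2 and C4 in a cyclic arrangement. Let us check that picture against the drawing, slowly, before any number comes in. On the left, C2 is a methyl carbon bonded to C3. C3 is double-bonded to C1, C1 is singly bonded to C7, and C7 is double-bonded to C4. C4 is attached to a further alkene carbon, which bears the trimethylsilyl group and is double-bonded to a carbon carrying chlorine. On the right, the former H2 sits on C4. C4 is now a saturated carbon, and C2 is a terminal methylene end. H2-C4 forms and H2-C2 breaks. C2-C3 rises to a double bond and C1-C7 rises to a double bond, while C3-C1 drops to a single bond and C7-C4 drops to a single bond.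

The step drawn here, read from left to right, is a [1,5]-sigmatropic hydrogen shift.

Now compare the two sides. On the left, the three double bonds stand in one conjugated run. On the right, the saturated C4 separates the chlorine-bearing alkene from the new diene. The forecaster reasoned that the step would therefore cost some conjugation and should be mildly uphill. It argued that this cost should raise the barrier a little. The forecaster also judged that the cyclic arrangement would have to make room for the trimethylsilyl group and the chlorine, and that this should add to the barrier. Turning to the geometry, the forecaster expected both bonds to H2 to be stretched well beyond a normal carbon-hydrogen bond. Given the mildly uphill step, it concluded that the breaking bond to C2 should be a bit longer than the forming bond to C4. The forecaster reasoned that H2 would sit almost midway across and that the reorganisation of the pi system would be symmetric in character; it concluded that the transition state should be central.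

Now to the calculation. From here on, energies are given in electronic energy at ωB97M-V/def2-TZVP//B3LYP-D3(BJ)/def2-SVP in the gas phase, unless something else is named, and a barrier is counted from the minimum at the reactant end of the path. The calculation gives a barrier of 39.2 kcal/mol in electronic energy above the minimum at the reactant end of the path at ωB97M-V/def2-TZVP//B3LYP-D3(BJ)/def2-SVP in the gas phase. The blind forecast of 38.0 kcal/mol for the barrier in electronic energy above the minimum at the reactant end of the path at ωB97M-V/def2-TZVP//B3LYP-D3(BJ)/def2-SVP in the gas phase came out 1.2 kcal/mol too low, which counts as a hit.

The next question is where H2 sits between its two carbons. Take H2-C2 to begin with. The reactant end of the path has an H2-C2 distance of 1.10 Å at the reactant end of the path, and the transition state has an H2-C2 distance of 1.44 Å at the transition state. The forecast of 1.44 Å for H2-C2 came out exactly right, which counts as a hit. Now look at the other carbon. The product end of the path has an H2-C4 distance of 1.10 Å at the product end of the path, and the transition state has an H2-C4 distance of 1.46 Å at the transition state. The forecast of 1.40 Å for H2-C4 came out 0.06 Å too short, which counts as a hit. Set side by side, H2-C4 at the transition state, 1.46 Å, and H2-C2, 1.44 Å, are about the same.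

Distances tell only part of the story, so we turn to the electrons. One convention comes in here: the bond orders are of Wiberg's kind, in the IAO basis and the charges are IAO charges, at B3LYP-D3(BJ)/def2-SVP. The two bonds to the migrating hydrogen carry a bond order of 0.44 for H2-C4 at the transition state and a bond order of 0.46 for H2-C2. Along the carbon chain, the optimised structure has a bond order of 1.42 for C2-C3 and a bond order of 1.51 for C1-C7. The remaining two chain bonds carry a bond order of 1.40 for C3-C1 and a bond order of 1.30 for C7-C4.

Then the atoms themselves deserve a look. The migrating hydrogen has a charge of 0.13 e on H2 at the reactant end of the path and a charge of 0.13 e on H2 at the transition state. The carbon it leaves has a charge of -0.38 e on C2 at the reactant end of the path and a charge of -0.34 e on C2 at the transition state. The carbon it reaches has a charge of -0.13 e on C4 at the reactant end of the path and a charge of -0.19 e on C4 at the transition state.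

That leaves the progress of the two bonds to H2. H2-C4 stands at 48% of its change in bond order, and H2-C2 stands at 52% of its change in bond order. The two forming and breaking bonds have made 50% of their change in bond order on average. At the transition state, H2-C2 and H2-C4 are about equally far along. Along the path H2-C2 and H2-C4 change together, and along the path the bonds change in one stage. On the look of the transition state, the blind forecast that the transition state would be central holds: the transition state is central.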